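`COC(=O)C[C:6]#[C:9][CH2:8][O:7][CH:3]=[CH2:2]`

C2-C6 has to be made and O7-C8 has to be broken in `COC(=O)C[C:6]#[C:9][CH2:8][O:7][CH:3]=[CH2:2]>>COC(=O)C[C:6]([CH2:2][CH:3]=[O:7])=[C:9]=[CH2:8]`. As drawn, from left to right, this step is a propargyl Claisen-type [3,3]-sigmatropic rearrangement to an allene.

Start with the reactant, `[CH2:2]=[CH:3][O:7][CH2:8][C:9]#[C:6]CC(=O)OC`. Its reacting part is a chain of six atoms: C2, C3, O7, C8, C9, C6. C2 is the terminal carbon of a vinyl group and bears two hydrogens. C3 bears one hydrogen and has a double bond to C2 and a single bond to O7. O7 is the ether oxygen, with C3 on one side and C8 on the other. C8 is a methylene carbon between O7 and C9. C9 and C6 are the two carbons of the alkyne, and neither bears a hydrogen. Beyond the chain there is one substituent: C6 carries a methylene group, and that methylene carries the methyl ester. No bond in this arm changes. C2 and C6 are the two ends of the chain, with no bond between them in the reactant.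

Now the changes. C2-C6 forms and joins the two ends of the chain. O7-C8 breaks, which cuts the chain at its central bond. C3-O7 rises to a double bond, and C2-C3 drops to a single bond. C8-C9 rises to a double bond, and C9-C6 drops from a triple to a double bond. At the saddle point the reacting atoms form a ring of six atoms.

The product is `[CH2:8]=[C:9]=[C:6]([CH2:2][CH:3]=[O:7])CC(=O)OC`. New in it are an aldehyde and an allene. O7 is now the carbonyl oxygen on C3, and C2 is a methylene linking C3 to C6. C9 stands between two double bonds, C8 is a terminal methylene, and C6 bears the new arm through C2 beside the ester arm.

In this class one molecule passes through the saddle point; level, geometries and harmonic frequencies: B3LYP-D3(BJ)/def2-SVP, gas phase; both barriers count from the reactant at its lowest located minimum. Vibrations keep half a quantum each even at absolute zero: the zero-point energy; its change on the way to the saddle point goes into the barrier. This reaction's barrier: 27.2 kcal/mol in electronic energy, 25.9 kcal/mol with zero-point energy; the correction is -1.3 kcal/mol. Four in five of 177 counted reactions of the class show a correction from -2.0 kcal/mol to -1.1 kcal/mol, median -1.8 kcal/mol. Among these reactions a correction of -1.8 kcal/mol brought the electronic barrier to the one with zero-point energy, within a margin of 0.7 kcal/mol, in at least four cases in five. What the median correction gives here, 25.4 kcal/mol, misses the computed 25.9 kcal/mol by 0.5 kcal/mol: inside the margin.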